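How high is the barrier of the step `c1coc([C@H:8]2[N:3]=[CH:4][CH2:9]2)c1>>c1coc(/[CH:8]=[N:3]/[CH:4]=[CH2:9])c1`, and which number does "the barrier" stand for?

C9-C8 breaks. C9-C4 rises to a double bond, N3-C8 rises to a double bond, and C4-N3 drops to a single bond. The furan ring stands on C8 on both sides of the arrow, and none of its bonds is among those that change. Reactant and product are isomers, and the four-membered ring of the reactant has become an open chain. The step drawn here, read from left to right, is a four-electron ring opening of a 1-azetine.

Three questions stand open. Which kind of energy is meant when one barrier is quoted? How far does the number move from one kind to the next? From which point does the count begin?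

What follows is electronic energy at ωB97M-V/def2-TZVP on geometries from B3LYP-D3(BJ)/def2-SVP in the gas phase wherever nothing else is named, with each barrier counted from the reactant at its lowest located minimum. For the saddle point that joins these two structures, the calculation finds a barrier in electronic energy above the reactant at its lowest located minimum at ωB97M-V/def2-TZVP//B3LYP-D3(BJ)/def2-SVP in the gas phase that comes to 29.6 kcal/mol. Every further kind of energy in this answer starts from that bare value.

Zero-point energy is the vibrational energy that a molecule retains even in its lowest vibrational state. Once that term enters, the step has a barrier in electronic energy with zero-point energy above the reactant at its lowest located minimum at ωB97M-V/def2-TZVP//B3LYP-D3(BJ)/def2-SVP in the gas phase that comes to 28.1 kcal/mol. Put as a shift, going from electronic energy to electronic energy with zero-point energy at B3LYP-D3(BJ)/def2-SVP in the gas phase lowers the barrier, counted from the reactant at its lowest located minimum, by 1.5 kcal/mol.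

Enthalpy is the next kind along the way, and here the step has a barrier in enthalpy above the reactant at its lowest located minimum at ωB97M-V/def2-TZVP//B3LYP-D3(BJ)/def2-SVP in the gas phase that comes to 28.0 kcal/mol. Seen as a shift, going from electronic energy to enthalpy at B3LYP-D3(BJ)/def2-SVP in the gas phase lowers the barrier, counted from the reactant at its lowest located minimum, by 1.6 kcal/mol.

Free energy comes next, and the step has a barrier in free energy (harmonic, 1 atm) above the reactant at its lowest located minimum at ωB97M-V/def2-TZVP//B3LYP-D3(BJ)/def2-SVP in the gas phase that comes to 28.4 kcal/mol. The same move can be stated as a shift: going from electronic energy to free energy (harmonic, 1 atm) at B3LYP-D3(BJ)/def2-SVP in the gas phase lowers the barrier, counted from the reactant at its lowest located minimum, by 1.2 kcal/mol.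

How are the low modes handled? The second treatment of them gives the step a barrier in free energy (low modes after Grimme, 1 atm) above the reactant at its lowest located minimum at ωB97M-V/def2-TZVP//B3LYP-D3(BJ)/def2-SVP in the gas phase that comes to 28.1 kcal/mol.

What does the standard state do? Under the other standard state the step has a barrier in free energy (harmonic, 1 M) above the reactant at its lowest located minimum at ωB97M-V/def2-TZVP//B3LYP-D3(BJ)/def2-SVP in the gas phase that comes to 28.4 kcal/mol. The second treatment of the low modes there gives a barrier in free energy (low modes after Grimme, 1 M) above the reactant at its lowest located minimum at ωB97M-V/def2-TZVP//B3LYP-D3(BJ)/def2-SVP in the gas phase that comes to 28.1 kcal/mol.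

Where does the count begin? The path has a starting point of its own, and back in electronic energy the step has a barrier in electronic energy above the minimum at the reactant end of the path at ωB97M-V/def2-TZVP//B3LYP-D3(BJ)/def2-SVP in the gas phase that comes to 29.5 kcal/mol.

Where does the step lead? The step ends with a reaction energy in electronic energy between the minima at the two ends of the path at ωB97M-V/def2-TZVP//B3LYP-D3(BJ)/def2-SVP in the gas phase that comes to -7.1 kcal/mol. The path shows a reaction energy in electronic energy between the minima at the two ends of the path at B3LYP-D3(BJ)/def2-SVP in the gas phase that comes to -13.9 kcal/mol.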